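The bonds to be made and broken can be read from the labels of `O=C[C:10](/[CH:6]=[CH:8]\[CH:7]=[CH2:4])=[C:1]=[O:2]>>O=C[C:10]1=[CH:6][CH:8]=[CH:7][CH2:4][C:1]1=[O:2]`. The step drawn here, read from left to right, is a six-electron ring closure of a dienylketene to a cyclohexa-2,4-dienone. One bond is new, C1-C4; the other drawn changes are shifts of bond order along the chain of carbons between C1 and C4, and no bond breaks as drawn. The reactant is an open chain. C10 carries the formyl group and is joined by a double bond to C1, which is joined in turn by a double bond to O2. This is the ketene unit, with C1 at its centre and bearing no hydrogen. C10 also has a single bond to C6, where the diene starts: C6 and C8 share a double bond, C8 and C7 a single bond, and C7 and C4 a double bond. The double bond between C6 and C8 is drawn with C10 and C7 on the same side of it. C6, C8 and C7 each bear one hydrogen, and C4 is a methylene end with two. No atom carries a formal charge in either structure, and no bond of the formyl group changes as drawn. The atoms that must meet are C1 and C4, with four carbons, C10, C6, C8 and C7, between them. In the same step C1-C10 drops to a single bond, C10-C6 rises to a double bond, C6-C8 drops to a single bond, C8-C7 rises to a double bond, and C7-C4 drops to a single bond. The product holds a new six-membered ring of C1, C10, C6, C8, C7 and C4: C1 is now a ring ketone carbon bearing O2, C4 a ring methylene between C7 and C1, and C10 a ring carbon that keeps the formyl group. Gas phase, electronic energies, barriers from the reactant at its lowest located minimum; the geometries come from B3LYP-D3(BJ)/def2-SVP. From B3LYP-D3(BJ)/def2-SVP to B3LYP-D3(BJ)/def2-TZVP this step's barrier goes from 8.8 kcal/mol to 10.1 kcal/mol: by +1.3 kcal/mol. Of its class 63 steps are computed alike: for them that move has a median of +1.3 kcal/mol, and eight of ten lie between +0.9 kcal/mol and +1.7 kcal/mol: this step lies inside that span. In eight of ten or more of these steps the class's median, added to the barrier at B3LYP-D3(BJ)/def2-SVP, gave the barrier at B3LYP-D3(BJ)/def2-TZVP to within 0.4 kcal/mol: on a next step of the class computed alike allow for that much. For this step too the sum came within the allowance: 10.1 kcal/mol, 0.0 kcal/mol from its barrier at B3LYP-D3(BJ)/def2-TZVP.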